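`N#C[C:5]1(C#N)[CH:1]=[CH:6][CH:2]=[CH:10][CH2:8][S:4]1(=O)=O>>N#C[C:5](C#N)=[CH:1]/[CH:6]=[CH:2]\[CH:10]=[CH2:8].O=[S:4]=O`

`CC[C:5]1(CC)[CH:1]=[CH:6][CH:2]=[CH:10][CH2:8][S:4]1(=O)=O>>CC[C:5](CC)=[CH:1]/[CH:6]=[CH:2]\[CH:10]=[CH2:8].O=[S:4]=O`

Each of the two reactions drawn here, read from left to right, is a cheletropic loss of sulfur dioxide from a 2,7-dihydrothiepine 1,1-dioxide to a hexa-1,3,5-triene whose middle double bond is cis along the chain.

The cyano member and the ethyl member share one ring skeleton. Each ring is seven-membered and holds one sulfur atom and six carbon atoms. Going round the ring, S4 is bonded to C5, C5 to C1, C1 to C6, C6 to C2, C2 to C10, C10 to C8, and C8 closes the ring at S4. S4 carries two oxygen atoms, C1-C6 and C2-C10 are the double bonds of the ring, and C8 is a methylene carbon. In both members C5-S4 and C8-S4 break, and no bond forms between atoms that were unconnected. C5-C1, C6-C2 and C10-C8 each rise to a double bond, while C1-C6 and C2-C10 each drop to a single bond. The one group that is changed stands on C5: two cyano groups in the cyano member, two ethyl groups in the ethyl member. This group is bonded directly to a reacting atom, C5 being one end of the breaking bond C5-S4. The ring opens to a chain of six carbons running from C5 to C8, with C8 as a methylene end and the changed group on C5. S4 departs with its two oxygen atoms as sulfur dioxide.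

Electronic energy and the level B3LYP-D3(BJ)/def2-SVP hold for every barrier here; the energies in both media rest on the geometries optimised in the gas phase; the two barriers have one kind of zero: the reactant at its lowest located minimum; which barrier is the lower is said only for gaps over 1.0 kcal/mol. The barriers in the gas phase are 8.9 kcal/mol for the cyano member and 18.8 kcal/mol for the ethyl member: the cyano member has the lower one, by 9.9 kcal/mol. In a conductor-like polarizable continuum model of toluene one finds a barrier of 8.5 kcal/mol for the cyano member and of 19.3 kcal/mol for the ethyl member; the gap is 10.8 kcal/mol, and the lower barrier is the cyano member's. From the gas phase to the conductor-like model of toluene the cyano member's barrier moves by -0.4 kcal/mol and the ethyl member's by +0.5 kcal/mol: the gap (the ethyl member's barrier less the cyano member's) goes from +9.9 kcal/mol to +10.8 kcal/mol and so moves by 0.9 kcal/mol. Over 128 counted pairs, made of 92 reactions of this class, 0.7 kcal/mol is the median size of a barrier's move and 0.1 kcal/mol that of a gap's; eight of ten gaps move by 0.3 kcal/mol or less; among the 67 pairs with a called gap in the gas phase the order is the same in the conductor-like model of toluene for 61, the other way round for none and too close to call for 6; the count holds this pair too. If a further pair of this class is in question, take the gap in the gas phase as the estimate of the gap in the conductor-like model of toluene, usually to within 0.3 kcal/mol; a single barrier is another matter: its median move, 0.7 kcal/mol, is at least twice the gap's, 0.1 kcal/mol; none of these numbers says how accurate the continuum model is. For this pair the gap's move is 0.9 kcal/mol: beyond the 0.3 kcal/mol of eight in ten; the cyano member has the lower barrier in the gas phase and in the conductor-like model of toluene alike: the order holds.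

How often such an estimate holds was counted on some computed cases of the class; for further cases it may hold less often.

The gas-phase barriers are better taken from ωB97M-V/def2-TZVP, which on the same geometries gives 24.1 kcal/mol for the cyano member and 34.6 kcal/mol for the ethyl member.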